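A: The forecaster thought at once of a nitrogen shift inside a ring of four atoms. Here is the reactant, `C=[CH:4][O:5][CH2:9][NH:1]C#N`. C9 is a methylene group between O5 and N1, O5 is bonded to the vinyl carbon C4, and N1 bears the cyano group.

B: And the products?

A: `[O:5]=[CH2:9]` and `C=[CH:4][NH:1]C#N`. Read off the drawings, N1-C4 forms, C4-O5 breaks and C9-N1 breaks. C9-O5 rises to a double bond. The four reacting atoms are C4, O5, C9 and N1, so they close a ring of four.

B: What did the forecaster make of that ring?

A: The forecaster reasoned that orbital overlap in a ring of this size would be poor and the shift therefore costly. It thought that the lone pair on nitrogen could ease the shift as a migrating nucleophile, but it reasoned that the cyano group would make that nitrogen a weak donor. The forecaster argued that the vinyl ether carbon would be a poor acceptor, which in the forecaster's view again spoke for a high barrier.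

B: And the geometry?

A: The forecaster expected the breaking bond from methylene carbon to nitrogen to be clearly stretched. It expected the forming bond from nitrogen to the vinyl carbon to be slightly longer than that, since it thought the nucleophile weak and the acceptor poor. The forecaster pictured the partial bonds of the ring as nearly symmetric, so it expected a central transition state.

B: What does the saddle point look like in the calculation?

A: The calculation gives lengths of 1.77 Å for N1-C4 and 1.89 Å for C4-O5 and 1.59 Å for C9-N1 at the transition state.

B: Lengths alone say little on how far each bond has changed. What measure do you use?

A: A word on terms: by bond order is meant the Wiberg bond order in the IAO basis, by charge the IAO charge, at B3LYP-D3(BJ)/def2-SVP on the data set's geometries. On the forming bond, N1-C4 has made 54% of its change in bond order at the transition state, and on the bond to oxygen, C4-O5 has made 58% of its change in bond order.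

B: And the bond from C9 to nitrogen?

A: There, C9-N1 has made 22% of its change in bond order. In the calculation, the bond order of C9-N1 at the transition state, 0.76, is larger than that of C4-O5, 0.43. The partial bonds are thus less symmetric than the forecaster pictured. Over the ring, on average the three forming and breaking bonds stand at 45% of their change in bond order at the transition state.

B: Now the energies. On what footing?

A: In what comes next, energies are given in electronic energy at B3LYP-D3/TZVP in the gas phase, unless something else is named, and a barrier is counted from the reactant as the data set optimised it on its own. The energies are the RGD1 data set's own, at B3LYP-D3/TZVP; the set assigned the saddle point to this reaction with a trained classifier and reports no path followed from it at a DFT level; bond orders and charges are ours, at B3LYP-D3(BJ)/def2-SVP on the data set's geometries.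

B: How high is the saddle point?

A: The calculation gives a 72.5 kcal/mol barrier in electronic energy at B3LYP-D3/TZVP in the gas phase (above the reactant as the data set optimised it on its own).

B: And the two sides against each other?

A: The calculation gives a reaction energy in electronic energy at B3LYP-D3/TZVP in the gas phase (between the molecules of the two sides, each as the data set optimised it on its own) that comes to 11.8 kcal/mol. For the back reaction it gives a 60.7 kcal/mol reverse barrier in electronic energy at B3LYP-D3/TZVP in the gas phase (above the separate products, each as the data set optimised it on its own).

B: Then item by item. The barrier?

A: On the barrier: the blind forecast of 44.0 kcal/mol for the barrier in electronic energy at B3LYP-D3/TZVP in the gas phase (above the reactant as the data set optimised it on its own) lies 28.5 kcal/mol under the calculated value.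

B: The forming bond?

A: On N1-C4: the blind forecast of 2.10 Å for N1-C4 at the transition state is 0.33 Å longer than the calculated value.

B: The breaking bond to nitrogen?

A: On C9-N1: the forecast of 2.05 Å for C9-N1 is 0.46 Å longer than the calculated value.

B: And the position of the saddle point?

A: On the position: the blind forecast that the transition state would be central holds: the saddle point is central.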